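How high is the barrier to rotation about the bond joining the two central rings of this molecule? The structure is `[nH:5]1[c:6]([c:3](cc1-c1nc(N)ncc1)C(=[O:1])N)-[c:10]1[cH:9]ccc[c:8]1[CH3:4]`. OrbMol v2 (a neural network potential) provided both energies and geometries. At its centre lies a five-membered pyrrole ring, and C6 of that ring is bonded to C10 of a benzene ring. No bond forms or breaks, and start and end are drawn alike; the motion is a turn of the benzene ring about C10-C6. The pyrrole ring also carries an amide group on C3, and the carbon on the far side of N5 carries a pyrimidine ring with an amino group between its two nitrogen atoms. The step is a biaryl-type turn through the plane. Of the four atoms beside the axis, C9 bears a hydrogen, C8 bears a methyl group, N5 bears a hydrogen and C3 bears an acyl carbon. Going through the plane brings C8 past N5 and C9 past C3. Among the named atoms, H4 is one of the methyl hydrogens, H5 sits on the ring nitrogen, H9 sits on the benzene ring, and O1 is the amide oxygen. How far from the plane do the rings lie at each stationary point? Does the axis stretch, and does the angle at C10 open? Which contacts tighten on the two edges? How high is the saddle, and do the two minima differ in energy? The potential was fitted to ωB97M-V with def2-TZVPD. The twist about C10-C6 is about 60° in the first minimum, 2° at the transition state and about 65° in the second minimum. At the saddle point the torsion C8-C10-C6-C3 comes to 176°. C10-C6 stays at 1.48 Å throughout. In the first minimum the angle C8-C10-C6 is 120°, at the saddle point 124°, in the second minimum 121°. Where C8 passes N5, H4···H5 closes to 1.92 Å in the transition structure. On the edge where C9 faces C3, the closest contact at the transition state is H9···O1 at 2.09 Å. The zero is the starting form, with gas-phase electronic energy. The path between the two minima passes through a saddle point 5.6 kcal/mol above the start. The path was traced from a single initial conformer. End minus start comes to 0.1 kcal/mol, and the two count as level. A second flat form, C8 beside C3, was left out.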